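I am looking at `COC(=O)[C:4]1=[CH:7][C@H:1]2C[C@@H](c3cccs3)[C@@H:8]1[O:6][C:3]2=O>>COC(=O)[C:4]1=[CH:8][C@H](c2cccs2)C[CH:1]=[CH:7]1.O=[C:3]=[O:6]`: which bonds have to be made here, and which broken?

Between atoms that start apart, none is made; two are broken, C1-C3 and C8-O6. As drawn, from left to right, this step is a retro-Diels-Alder loss of carbon dioxide from the bicyclic adduct of a 2-pyrone and an alkene.

Start with the reactant, a bicycle whose bridgeheads are C1 and C8, each bearing one hydrogen. Three bridges of two atoms join them. One runs through C7 and C4, which share a double bond; C7 bears a hydrogen and C4 the methyl ester group. The second is the lactone link: C3, a carbonyl carbon, is bonded to C1 and to the ring oxygen O6, and O6 is bonded to C8. The third is a methylene on C1 and, next to it, a ring carbon bearing one hydrogen and a thiophene ring, attached through the thiophene carbon beside the sulfur; this ring carbon is bonded to C8.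

The step cuts the lactone bridge at both of its ends: C3 leaves C1, and O6 leaves C8. C3, O6 and the carbonyl oxygen make up the carbon dioxide, `O=[C:3]=[O:6]`. O6-C3 rises to a double bond. The other product is the cyclohexadiene `COC(=O)[C:4]1=[CH:8][C@H](c2cccs2)C[CH:1]=[CH:7]1`. C1-C7 rises to a double bond, C4-C8 rises to a double bond, and C7-C4 drops to a single bond.

Barriers are told in electronic energy, at B3LYP-D3(BJ)/def2-SVP; the zero of every barrier is the reactant at its lowest located minimum; the structures are the gas-phase ones throughout, and a solvent model is laid on them in single-point calculations. For this step a barrier of 33.1 kcal/mol in the gas phase stands beside one of 32.8 kcal/mol in a conductor-like polarizable continuum model of toluene, and the shift is -0.3 kcal/mol. In the class as counted, 400 steps, the shift of the barrier has -0.9 kcal/mol as its median and -1.2 kcal/mol to -0.3 kcal/mol as the span of eight in ten; this step is one of the counted; it lies at the upper edge of that span. For a further step that belongs to this class, the estimate of the barrier in the conductor-like model of toluene is the value in the gas phase less 0.9 kcal/mol, plus or minus 0.6 kcal/mol (so far does the span reach from its median); that margin is on the change of medium alone; more than half of the median shift is margin here (0.6 kcal/mol of 0.9 kcal/mol): the direction carries to a further step, the size much less so. With this step's own numbers the rule reads 33.1 kcal/mol less 0.9 kcal/mol, or 32.2 kcal/mol; computed in the conductor-like model of toluene, the barrier is 32.8 kcal/mol; the gap, 0.6 kcal/mol, lies inside the margin; the barrier in the gas phase, left as it is, lies 0.3 kcal/mol from the value computed in the conductor-like model of toluene: nearer than the rule's estimate.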